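`COc1ccc(C[S:8][O:6][CH2:7][C:5]#[CH:3])cc1`

Take a look at the sulfur atom S8 in this molecule. On one side it carries a benzyl group, whose ring has a methoxy group para to the methylene; on the other side it is bonded to O6. What is the other neighbour of O6? It is the methylene carbon C7, and C7 is attached to C5. C5 is joined by a triple bond to the terminal carbon C3, which carries one hydrogen. The chain of reacting atoms therefore runs S8, O6, C7, C5, C3, with sulfur at one end and the terminal carbon at the other. Written with its labels, the step is `COc1ccc(C[S:8][O:6][CH2:7][C:5]#[CH:3])cc1>>COc1ccc(C[S@:8]([CH:3]=[C:5]=[CH2:7])=[O:6])cc1`. As drawn, from left to right, this step is a [2,3]-sigmatropic rearrangement of a propargylic sulfenate to an allenyl sulfoxide. Which bonds change, then? C3-S8 forms, and this joins the two ends of that chain. C7-O6 breaks, which leaves O6 attached to S8 alone. O6-S8 rises to a double bond. Along the carbon chain, C3-C5 drops to a double bond and C5-C7 rises to a double bond. At the saddle point the reacting atoms form a ring of five atoms. What is new in the product? You now find an allenyl group on sulfur, with C5 carrying its two double bonds and C7 as a methylene end, and S8 bears a doubly bonded oxygen. The sulfur is drawn with a defined configuration, and the benzyl group with its methoxy group stays as it was. Geometries from B3LYP-D3(BJ)/def2-SVP; on them electronic energies in the gas phase, barriers from the reactant at its lowest located minimum. This step's barrier reads 23.6 kcal/mol at M06-2X/def2-TZVP and 21.7 kcal/mol at ωB97M-V/def2-TZVP, a move by -1.9 kcal/mol. Eight of ten of the 66 steps of its class computed alike show a move between -2.5 kcal/mol and -1.5 kcal/mol, with a median of -1.8 kcal/mol: this step lies inside that span. Add the class's median to a barrier at M06-2X/def2-TZVP: in eight of ten or more of these steps the sum lay within 0.7 kcal/mol of the barrier at ωB97M-V/def2-TZVP; on a next step of the class allow for as much. On this step itself 23.6 kcal/mol with the median added gives 21.8 kcal/mol, 0.1 kcal/mol from the 21.7 kcal/mol at ωB97M-V/def2-TZVP: within that allowance; taken as it is, the barrier at M06-2X/def2-TZVP misses that at ωB97M-V/def2-TZVP by 1.9 kcal/mol; this step is one of the 66 steps counted.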